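Given `O=C(/[CH:1]=[CH:5]/c1occc1)c1c(nc(NC(c2ccc(cc2)F)=O)s1)C.[CH:6]1[CH:9]=[CH:2]C[CH:8]=1>>O=C(Nc1sc(C([C@H:1]2[C@H:2]3[CH:9]=[CH:6][C@H:8](C3)[C@@H:5]2c2occc2)=O)c(n1)C)c1ccc(F)cc1`, the forecaster reasoned that both new bonds should form in a single step at unequal rates. The forecaster was shown the drawings, the bonds that change, the method and the questions, and no number. The forecaster thought that the ketone carbonyl, attached to an electron-poor thiazole ring, would withdraw density from the alkene and lower its acceptor orbital. It reasoned that C5, beta to the carbonyl, should then be the electrophilic end, and that the diene's electron flow should go there first. On this argument alone, C5-C8 should stand clearly ahead of C1-C2 at the transition state. The forecaster expected the furan ring on C5 to moderate this because it should donate electrons into the enone and lessen the polarization. The forecaster therefore pictured a moderately asynchronous transition state, with C5-C8 the shorter of the two new bonds.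

For the barrier, the forecaster judged cyclopentadiene a reactive and pre-organized diene. It reasoned that a simple vinyl ketone should react readily with this partner. The substituent on C5 should raise the barrier because conjugation between furan, alkene and carbonyl would be partly lost at the transition state, and the substituted carbon would be harder to reach. The forecaster thought that the acyl group and attractive dispersion contact with the large ring groups would offset part of that increase. The forecaster judged the barrier to lie above that of a simple vinyl ketone, with no entropy penalty in it.

As drawn, the step is a Diels-Alder reaction. In the substrate, C1 carries the ketone carbonyl and C5 carries the furan ring. In the cyclopentadiene, C8 and C2 are the two carbons bonded to the methylene carbon. In the product, C1 is bonded to C2 and C5 to C8; C1-C5, C8-C6 and C9-C2 are drawn as single bonds, and C6-C9 as a double bond.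

Behind the geometries and energies stands OrbMol v2, a neural network potential. The potential approximates ωB97M-V/def2-TZVPD. Energies and geometries both carry a correction from a small network trained on related steps at the potential's target DFT level. The measure is gas-phase electronic energy, from the separate molecules. For this pair of reactants the calculation yields a barrier that comes to 13.4 kcal/mol. The blind guess of 13.0 kcal/mol for the barrier lay 0.4 kcal/mol too low. The overall step comes with a reaction energy of -25.6 kcal/mol between the isolated, relaxed molecules of both sides. The barrier is that of one initial conformer.

GFN2-xTB yielded charges and Wiberg bond orders. How far have the bonds changed at the transition state? Of the two new bonds, the calculation yields C5-C8 with a bond order of 0.36 in the transition state and C1-C2 with a bond order of 0.28. Within the reacting framework stand C1-C5 with a bond order of 1.39, C8-C6 with a bond order of 1.43 and C9-C2 with a bond order of 1.47. Beside them lies C6-C9 with a bond order of 1.41.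

Distances come next. The product has C5-C8 at 1.57 Å at the path's end and C1-C2 measuring 1.57 Å at the path's product end. The optimised structure of the saddle point has C5-C8 of length 2.12 Å at the transition state. The guess of 2.13 Å for C5-C8 ended up 0.01 Å too long. The remaining new bond appears as C1-C2 measuring 2.28 Å at the transition state. The guess of 2.42 Å for C1-C2 was 0.14 Å too long.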